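Which bonds have to be made and broken between the labelled atoms of `C/[CH:7]=[N+:5](/C)[O-:6].CCC/[CH:3]=[CH:8]/C>>CCC[C@@H:3]1[O:6][N:5](C)[C@@H:7](C)[C@H:8]1C`?

As drawn, from left to right, this step is a 1,3-dipolar cycloaddition of a nitrone to an alkene.

C7-C8 and O6-C3 are the two bonds that form. C7-C8 joins the carbon of the nitrone to the alkene, and O6-C3 joins the oxygen of the nitrone to the other alkene carbon. Nothing has to be broken outright: C7-N5 and C8-C3 each drop to a single bond.

What sits at the reacting atoms? In the nitrone, C7 carries a methyl group and a hydrogen, and N5 carries a further methyl group. N5 bears a formal positive charge and O6 a formal negative one. In the alkene, C3 carries a propyl chain and C8 a methyl group, each beside one hydrogen, and the two groups stand trans across the double bond.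

What does the product look like as drawn? It is a neutral ring of five atoms with stereocentres at C3, C7 and C8.

What shape has the saddle point? The reacting atoms form a ring of five atoms, and the arrangement is exo, with the methyl group on C8 as the reference.

Every structure stays as optimised in the gas phase; a solvent model changes the energy alone; the level is B3LYP-D3(BJ)/def2-SVP throughout, and the kind of energy is electronic; each barrier stands above the separated molecules. For this step a barrier of 13.7 kcal/mol in the gas phase stands beside one of 15.5 kcal/mol in a conductor-like polarizable continuum model of toluene: a change of +1.8 kcal/mol. Taking the 489 counted steps of the class together, the barrier shifts by a median of +1.6 kcal/mol, in eight of ten steps by +0.9 kcal/mol to +2.4 kcal/mol; this step belongs to those counted and lies within that span. As for a further step of this class, add 1.6 kcal/mol to its barrier in the gas phase to estimate the one in the conductor-like model of toluene, plus or minus 0.8 kcal/mol, the span's greatest distance from the median; the margin speaks of the shift alone and leaves open whether the continuum model is right. For the step at hand, 13.7 kcal/mol plus 1.6 kcal/mol gives 15.3 kcal/mol; in the conductor-like model of toluene the calculation finds 15.5 kcal/mol, a distance of 0.2 kcal/mol, inside the margin; had nothing been added, 1.8 kcal/mol would lie between the two.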